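Notes to self: start with what sits on and next to the reacting atoms, as drawn: `COC(=O)[C@H]1[C@@H](Cl)[C@@H:7]2[CH:2]=[CH:5][C@H:4]1[C:3](=O)[O:9]2>>O=[C:3]=[O:9].COC(=O)[C@H]1[C@@H](Cl)[CH:7]=[CH:2][CH:5]=[CH:4]1`. As drawn, from left to right, this step is a retro-Diels-Alder loss of carbon dioxide from the bicyclic adduct of a 2-pyrone and an alkene.

The left side is one bicyclic molecule: a six-membered carbon ring spanned by a two-atom bridge, a carbonyl carbon and a ring oxygen. In the labels, C3 is that carbonyl carbon, and O9 is the bridge oxygen. C7 holds O9, and the ring carbon next to C7 carries the chlorine. C4 holds C3, and the ring carbon next to C4 carries the methyl ester group. C2 and C5 are the alkene carbons of the bicycle.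

Two bonds break, C4-C3 and C7-O9, and both ends of the bridge are gone from the ring. O9-C3 rises to a double bond. C3 now has a double bond to each of its two oxygens, and that molecule is the small product, `O=C=O`. On the ring, C4-C5 rises to a double bond and C2-C7 rises to a double bond. C5-C2 drops to a single bond. The other product, `COC(=O)[C@@H]1[CH:4]=[CH:5][CH:2]=[CH:7][C@@H]1Cl`, is a six-carbon ring diene, its two double bonds joined through C5-C2.

The level is B3LYP-D3(BJ)/def2-SVP in the gas phase, for geometries and harmonic frequencies too; both reaction energies are differences between the separate, relaxed molecules of the two sides, product side less reactant side; the class is one in which one molecule becomes two. This step's reaction energy is -9.3 kcal/mol in electronic energy and -12.9 kcal/mol with zero-point energy: a correction of -3.6 kcal/mol. Every vibration keeps some energy even at absolute zero, its zero-point energy; where one molecule splits, some of its vibrations turn into translation and rotation of the two parts, which takes from the product side's zero-point energy. Across all classes, over 8,144 computed steps in which one molecule becomes two (none larger than 24 non-hydrogen atoms), the correction has a median of -3.8 kcal/mol, and four in five lie between -5.0 kcal/mol and -2.4 kcal/mol; for a step whose class is not counted, that gives: electronic reaction energy less 3.8 kcal/mol, margin 1.4 kcal/mol. Narrowed to this class (384 counted steps) the median correction is -3.6 kcal/mol and four in five fall between -3.8 kcal/mol and -3.1 kcal/mol; this step's own correction lies inside that range. The reaction energy with zero-point energy of a further step of this class is estimated by its electronic reaction energy less 3.6 kcal/mol, the margin being 0.5 kcal/mol (how far that range reaches from its median); such a margin covers the correction alone and says nothing of how accurate either reaction energy is. For this step the coarser estimate is -13.1 kcal/mol, the computed value -12.9 kcal/mol: 0.2 kcal/mol away, inside the coarser rule's margin of 1.4 kcal/mol. With the class's median, -9.3 kcal/mol less 3.6 kcal/mol, the estimate for this step, -12.9 kcal/mol, meets the computed value to the tenth; the nearer estimate is the class's.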